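In `CC[C@@H:1](C1CCC1)[C:4](=O)[N:5]=[N+:7]=[N-:2]>>CC[C@@H:1](C1CCC1)[N:5]=[C:4]=O.[N:7]#[N:2]`, C1-N5 forms, C1-C4 breaks and N5-N7 breaks. This is a Curtius rearrangement: an acyl azide goes in, an isocyanate and dinitrogen come out. I like to do the bookkeeping atom by atom, the way I would check a scheme from a colleague.

Start on the left. The acyl azide `CC[C@H:1]([C:4](=O)[N:5]=[N+:7]=[N-:2])C1CCC1` has a carbonyl carbon, C4, with three neighbours: C1, N5 and the oxygen. C1 carries a hydrogen, an ethyl group and a cyclobutyl ring. The four carbons of that ring stay as drawn, and the ethyl group stays as drawn too: they are passengers, and none of their bonds is on my list. The azide chain runs N5, N7, N2, with a formal plus charge on N7 and a formal minus charge on N2.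

Now the right side. The isocyanate `CC[C@H:1]([N:5]=[C:4]=O)C1CCC1` has C1 joined to N5, and N5 joined to C4, which keeps its oxygen. The carbon C1 has moved one atom along the chain, from carbon to nitrogen. Count the neighbours of N5: on the left C4 and N7, on the right C4 and C1. C4-N5 rises to a double bond, and C4 ends up with two double bonds, one to N5 and one to its oxygen. N7 and N2 leave as `[N:7]#[N:2]`: N7-N2 rises to a triple bond, and the two formal charges of the azide are gone. C1 is a stereocentre on both sides, and as drawn it keeps its handedness, with N5 in the place that C4 held.

The calculation treats all this as one step, with a single saddle point between the acyl azide and the two products. How high is that saddle point?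

Energies are electronic, at B3LYP-D3(BJ)/def2-SVP; the barrier is counted from the minimum at the reactant end of the path; each number in a solvent rests on single points at the gas-phase geometries and is set against the gas phase; 0.5 kcal/mol or less counts as about the same.

The calculation finds a barrier of 33.5 kcal/mol in the gas phase.

With the conductor-like model, acetonitrile lowers the barrier by 1.3 kcal/mol; toluene lowers it by 0.7 kcal/mol.

With SMD, acetonitrile lowers the barrier by 0.7 kcal/mol; toluene lowers it by 0.2 kcal/mol: the second counts as about the same as in the gas phase.

For acetonitrile SMD leaves the barrier 0.6 kcal/mol above the conductor-like model's, the larger of the two gaps between the models.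

Charges are IAO charges.

The labelled atoms are C1, the carbon bearing the ethyl group and the cyclobutyl ring, C4, the carbonyl carbon, and the azide nitrogens N5, N7 and N2; at them C1-N5 forms, C1-C4 and N5-N7 break, C4-N5 rises to a double bond and N7-N2 rises to a triple bond.

The labelled atoms bear 0.43 e less charge, whatever its sign, at the transition state than at the reactant end of the path.

Take 100 steps computed alike whose labelled atoms bear over 0.10 e less charge, signs aside, at the transition state: acetonitrile in the conductor-like model lowers the barrier in 31 of them, leaves it about the same in 35 and raises it in 34; this step is among the 31 with the lower barrier; in SMD acetonitrile lowers this step's barrier. On the same geometries the more reliable ωB97M-V/def2-TZVP gives this step a gas-phase barrier of 25.8 kcal/mol.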